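`COC[C@H:7]1[CH:8]=[CH:5][CH2:3][N:4]=[N:6]1>>COC/[CH:7]=[CH:8]/[CH:5]=[CH2:3].[N:4]#[N:6]`

`c1cc([C@H:7]2[CH:8]=[CH:5][CH2:3][N:4]=[N:6]2)co1>>c1cc(/[CH:7]=[CH:8]/[CH:5]=[CH2:3])co1.[N:6]#[N:4]`

As drawn, from left to right, either reaction is a retro-Diels-Alder loss of dinitrogen from a 3,6-dihydropyridazine to a diene.

Same in both reactions: the reactant is a six-membered ring holding two adjacent nitrogens and one carbon-carbon double bond. Walking round it: C3 is a methylene carbon bonded to N4; N4 and N6 share a double bond; N6 is bonded to C7; C7 is bonded to C8; C8 and C5 share a double bond; and C5 is bonded back to C3. In both the methoxymethyl member and the 3-furyl member, C7-N6 breaks and C3-N4 breaks, and no new bond forms between atoms that were apart. The carbon chain reshuffles its double bonds: C7-C8 rises to a double bond, C5-C3 rises to a double bond, and C8-C5 drops to a single bond. N4-N6 rises to a triple bond. The one change sits on C7, an atom that loses a bond to nitrogen: the methoxymethyl member has a methoxymethyl group there, the 3-furyl member a furan ring joined to C7 through a ring carbon. The products are dinitrogen, from N4 and N6, and an open-chain diene running C7, C8, C5, C3, with a terminal methylene at C3, the varied group at C7, and the C7-C8 double bond drawn trans.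

Gaps of 1.0 kcal/mol or less are left uncalled; the two barriers have the same kind of zero: the reactant at its lowest located minimum; no structure is optimised anew for either level: the geometries are those of B3LYP-D3(BJ)/def2-SVP; the kind of energy and the medium stay the same throughout: electronic energy, in the gas phase.

At B3LYP/def2-SVP one finds a barrier of 8.3 kcal/mol for the methoxymethyl member and of 4.5 kcal/mol for the 3-furyl member: the two lie 3.8 kcal/mol apart, and the 3-furyl member has the lower barrier.

At B3LYP-D3(BJ)/def2-SVP the calculation gives 8.4 kcal/mol for the methoxymethyl member and 5.8 kcal/mol for the 3-furyl member: the 3-furyl member has the lower barrier, by 2.6 kcal/mol.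

The barriers move by +0.1 kcal/mol for the methoxymethyl member and by +1.3 kcal/mol for the 3-furyl member between B3LYP/def2-SVP and B3LYP-D3(BJ)/def2-SVP; taken as the 3-furyl member's barrier less the methoxymethyl member's, the gap is -3.8 kcal/mol at B3LYP/def2-SVP and -2.6 kcal/mol at B3LYP-D3(BJ)/def2-SVP, a move of 1.2 kcal/mol.

Taking the counted pairs of the class together, 315 pairs of 253 reactions, a single barrier moves by a median of 0.4 kcal/mol, the gap of a pair by a median of 0.3 kcal/mol, signs left aside; eight of ten gaps stay within 0.8 kcal/mol; among the 159 pairs with a called gap at B3LYP/def2-SVP the order is the same at B3LYP-D3(BJ)/def2-SVP for 128, the other way round for 1 and too close to call for 30; the count takes in this pair too.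

Should a further pair of this class come up, what the gap is at B3LYP/def2-SVP serves as the estimate at B3LYP-D3(BJ)/def2-SVP, and eight of ten stay within 0.8 kcal/mol of that; a barrier by itself moves by 0.4 kcal/mol in the median, more than a gap (0.3 kcal/mol) but less than twice as far; what is counted is what the change of level does to a pair's gap, not the error of either level.

This pair's own move of the gap, 1.2 kcal/mol, lies beyond the 0.8 kcal/mol that covers eight cases of ten; and the order stands: the lower barrier is the 3-furyl member's at B3LYP/def2-SVP and at B3LYP-D3(BJ)/def2-SVP.

How often such an estimate holds was counted on some computed cases of the class; for further cases it may hold less often.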